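`C/[CH:2]=[CH:5]/[CH:3]=[CH2:4].O=C1N(C2CC2)C(=O)[CH:6]=[CH:9]1`

Each of the four dienes carries one group on C2, an end carbon of its diene unit, and only hydrogen on the other end carbon, C4. The inner carbons C5 and C3 bear only hydrogen as well. As drawn, the double bonds lie at C5-C2 and C4-C3, with C3-C5 as the single bond between them. The partner is the same molecule in all four reactions, `O=C1[CH:9]=[CH:6]C(=O)N1C1CC1`, whose double bond C9-C6 lies in a five-membered ring. C6 and C9 are each bonded to a carbonyl carbon, and the two carbonyl carbons are joined through a nitrogen that bears a cyclopropyl group. The methyl member starts from `[CH2:4]=[CH:3]/[CH:5]=[CH:2]/C`, the trifluoromethyl member from `C=C/C=C/C(F)(F)F`, the bromo member from `C=C/C=C/Br` and the chloro member from `C=C/C=C/Cl`.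

Two bonds form in every member, C4-C9 and C2-C6, and nothing breaks. C3-C5 rises to a double bond, while C4-C3, C5-C2 and C9-C6 each drop to a single bond. At the transition state the reacting atoms C2, C5, C3, C4, C9 and C6 form a ring of six atoms. With its labels, the reaction of the methyl member reads `C/[CH:2]=[CH:5]/[CH:3]=[CH2:4].O=C1N(C2CC2)C(=O)[CH:6]=[CH:9]1>>C[C@H:2]1[CH:5]=[CH:3][CH2:4][C@@H:9]2C(=O)N(C3CC3)C(=O)[C@H:6]12`. Its product, `C[C@H]1C=CC[C@@H]2C(=O)N(C3CC3)C(=O)[C@@H]21`, has a new six-membered ring fused to the five-membered imide ring.

What differs between the members sits on C2 alone, directly on a reacting atom, and C2 is the carbon that must bond to C6. C4 lies at the other end of the diene unit, three bonds away from C2, and is the same in all four. The members fall into two groups as drawn. In the methyl and trifluoromethyl members a carbon is bound to C2, and that carbon bears three hydrogens or three fluorines. In the bromo and chloro members a halogen is bound directly to C2.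

From the structures alone, a forecaster would have to rank the four barriers. The forecaster reasoned that two neighbouring carbonyl groups would make the partner strongly electron-poor. It expected that the barrier would depend on how well the diene could donate electron density. The forecaster judged that the methyl group would raise the donor orbital of the diene and ease formation of C2-C6. It expected that the methyl member would have the lowest barrier. The forecaster thought that the trifluoromethyl group would pull density away from C2 and lower the donor orbital. This member should then have the highest barrier by a clear margin. Each halogen was thought to withdraw inductively and to donate through its lone pairs, and these two effects should roughly cancel. The forecaster reasoned that bromine would pull less sharply than chlorine through its lower electronegativity. It expected that large, polarizable bromine would also give the transition state a soft stabilization that chlorine would offer less of. The forecaster concluded that the bromo member would lie below the chloro member, with both above the methyl member and below the trifluoromethyl member.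

The barriers come next. What follows is electronic energy at ωB97M-V/def2-TZVP on geometries from B3LYP-D3(BJ)/def2-SVP in the gas phase wherever nothing else is named, with each barrier counted from the separated molecules. The members are compared by their exo transition states, and the endo ones are left out. The blind forecast that the barriers would rise in the order the methyl member, the bromo member, the chloro member and the trifluoromethyl member holds as far as the calculation tells them apart: in rising order of the barrier in electronic energy above the separated molecules at ωB97M-V/def2-TZVP//B3LYP-D3(BJ)/def2-SVP in the gas phase: the methyl member, 13.3 kcal/mol; the bromo member, 16.0 kcal/mol, and the chloro member, 16.0 kcal/mol, about the same; the trifluoromethyl member, 17.8 kcal/mol. Between the members the calculation finds a range of 4.5 kcal/mol between the lowest and the highest value of the barrier in electronic energy above the separated molecules at ωB97M-V/def2-TZVP//B3LYP-D3(BJ)/def2-SVP in the gas phase in the series.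

The two new bonds at the saddle point are the next thing to look at. By bond order is meant the Wiberg bond order in the IAO basis, at B3LYP-D3(BJ)/def2-SVP. The optimised structures of the carbon-bound group have 2.20 Å for C4-C9 and 2.37 Å for C2-C6 at the transition state of the methyl member, and 2.22 Å for C4-C9 and 2.35 Å for C2-C6 at the transition state of the trifluoromethyl member. Those of the halogen-bound group have 2.20 Å for C4-C9 and 2.36 Å for C2-C6 at the transition state of the bromo member, and 2.20 Å for C4-C9 and 2.35 Å for C2-C6 at the transition state of the chloro member.

Bond orders give a second view of the same two bonds. C4-C9 has covered 37% of the way to its product bond order at the transition state of the methyl member, and C2-C6 has covered 30% of the way to its product bond order. C4-C9 has covered 36% of the way to its product bond order at the transition state of the trifluoromethyl member, while C2-C6 has covered 31% of the way to its product bond order. In the halogen-bound group, C4-C9 has covered 37% of the way to its product bond order at the transition state of the bromo member, and C2-C6 has covered 29% of the way to its product bond order. C4-C9 has covered 37% of the way to its product bond order at the transition state of the chloro member, and C2-C6 has covered 29% of the way to its product bond order. The transition state is early in all four members.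

Now the reaction energies. In rising order of the reaction energy in electronic energy between the separate, relaxed molecules of the two sides at ωB97M-V/def2-TZVP//B3LYP-D3(BJ)/def2-SVP in the gas phase: the bromo member, -52.3 kcal/mol, and the trifluoromethyl member, -52.0 kcal/mol, about the same; the chloro member, -48.4 kcal/mol, and the methyl member, -47.7 kcal/mol, about the same. Does the reaction energy go along with the barrier here? Among the four members, in every pair that differs in both, the lower barrier in electronic energy above the separated molecules at ωB97M-V/def2-TZVP//B3LYP-D3(BJ)/def2-SVP in the gas phase goes with the higher reaction energy between the separate, relaxed molecules of the two sides; in two further pairs the barrier differs though the reaction energy does not.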